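`CC(C)C[C:6](=[O:2])[CH:9]=[C:10]=[O:3].[CH:5]#[CH:7]>>CC(C)C[c:6]1[o:2][cH:5][cH:7][c:10](=[O:3])[cH:9]1`

`CC(=O)OC[C:6](=[O:2])[CH:9]=[C:10]=[O:3].[CH:5]#[CH:7]>>CC(=O)OC[c:6]1[o:2][cH:5][cH:7][c:10](=[O:3])[cH:9]1`

One class holds both reactions shown: taken from left to right as drawn, either one is a [4+2] cycloaddition of an alpha-oxoketene with an alkyne to a 4H-pyran-4-one.

The two structures differ in a single group: isobutyl in the isobutyl member, acetoxymethyl in the acetoxymethyl member. On the left-hand side of each reaction stand two molecules: the alpha-oxoketene that carries this group, and the alkyne with its carbons C5 and C7. In the alpha-oxoketene, C6 holds the carbonyl oxygen O2 and is joined through C9 to the ketene carbon C10, which bears O3. On the right-hand side stands one molecule, a six-membered ring of O2, C5, C7, C10, C9 and C6, with O3 as a ketone oxygen outside the ring on C10. For both members, the right-hand side has two new bonds that the left-hand side lacks: O2-C5 and C10-C7. None of the left-hand bonds is lost outright. O2-C6 drops to a single bond, C9-C10 drops to a single bond, and C6-C9 rises to a double bond. C5-C7 is drawn triple on the left-hand side and double on the right-hand side. The changed group sits on C6, an atom whose bonds change, on both sides of each reaction; the atoms that tell the two groups apart lie further off, beyond a methylene carbon.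

Reactants and products keep the structures optimised at B3LYP-D3(BJ)/def2-SVP, where their harmonic frequencies are computed as well; right-hand side less left-hand side, taken between the separate, relaxed molecules of the two sides: that is either member's reaction energy; lower means more negative or less positive, and a lower member is named only where the two differ by more than 1.0 kcal/mol; the four reaction energies are computed at B3LYP-D3(BJ)/def2-SVP for the gas phase; the conditions behind a free energy are an ideal gas at 1 atm for each molecule, and 298.15 K; where two molecules become one, the free motion of two is traded for vibration in one, and the entropy so lost puts the reaction energy in free energy above the electronic one.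

In electronic energy, -65.1 kcal/mol is computed as the reaction energy of the isobutyl member, -61.4 kcal/mol as that of the acetoxymethyl member: a difference of 3.7 kcal/mol, and the isobutyl member lies lower.

The reaction energies in free energy are -47.0 kcal/mol (the isobutyl member) and -44.1 kcal/mol (the acetoxymethyl member); the difference comes to 2.9 kcal/mol, and the lower value belongs to the isobutyl member.

On paper, the acetoxymethyl member's reaction forwards and the isobutyl member's backwards add up to an exchange, whose energy is the acetoxymethyl member's reaction energy less the isobutyl member's.

The isobutyl member's reaction energy shifts by +18.1 kcal/mol between electronic energy and free energy; the acetoxymethyl member's shifts by +17.3 kcal/mol; the difference reads +3.7 kcal/mol in electronic energy and +2.9 kcal/mol in free energy and so changes by 0.8 kcal/mol.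

Within the class (333 counted pairs from 229 reactions), one reaction energy shifts by 18.8 kcal/mol and a pair's difference by 0.5 kcal/mol (median sizes); in eight pairs out of ten the difference changes by 1.1 kcal/mol at most; for the 217 pairs that can be ranked in electronic energy, the ranking in free energy is the same in 201, reversed in none and too close to call in 16; this pair is part of that count.

Given a further pair from this class, the difference in electronic energy serves as the estimate in free energy, to within 1.1 kcal/mol eight times out of ten; the ranking is kept in 201 of 217 ranked pairs; for a single reaction energy the median shift is 18.8 kcal/mol, two times the difference's 0.5 kcal/mol or more; agreement between the two settings is counted; the accuracy of the harmonic treatment is a separate matter.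

For this pair the rule is off by 0.8 kcal/mol, a miss within the 1.1 kcal/mol that covers eight pairs in ten; the ranking is the same both times: the isobutyl member lies lower in electronic energy and in free energy.

How often such an estimate holds was counted on some computed cases of the class; for further cases it may hold less often.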